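In `CC(C)[C@H]1[C@H](C)[C@H:8]2[CH:3]=[CH:4][C@@H:6]1[C:7](=O)[O:5]2>>O=[C:7]=[O:5].CC(C)[C@H]1[C@H](C)[CH:8]=[CH:3][CH:4]=[CH:6]1`, C8 bears a hydrogen and O5 and stands next to the ring carbon that carries the methyl group; C6 bears a hydrogen and C7 and stands next to the ring carbon that carries the isopropyl group. Three links join C6 to C8: C4 and C3, the two carbons of the ring double bond; the two substituted ring carbons; and the lactone unit, C7 with its carbonyl oxygen and O5. The reactant is one molecule, a lactone with a carbon-carbon double bond, and it falls into two. C6-C7 and C8-O5 break in this step, O5-C7 rises to a double bond, and C7 leaves with both its oxygens as carbon dioxide. On the carbon side, C3-C8 rises to a double bond, C6-C4 rises to a double bond and C4-C3 drops to a single bond, which leaves C8 and C6 as alkene carbons with one hydrogen each. The hydrocarbon that remains is a conjugated diene in a ring of six carbons.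

For this reaction's class there is a card (a summary in numbers, counted over reactions of one class), made from 42 reactions that we computed ourselves; as drawn, each is a retro-Diels-Alder loss of carbon dioxide from the bicyclic adduct of a 2-pyrone and an alkene; without exception they start from the adduct of a 2-pyrone and an (E)-1,2-disubstituted alkene. At ωB97M-V/def2-TZVP//B3LYP-D3(BJ)/def2-SVP in the gas phase, all energies are electronic; a barrier counts from the minimum at the reactant end of the path. Eight of ten barriers of the card lie between 35.5 kcal/mol and 39.2 kcal/mol; the median is 38.3 kcal/mol. Tried on its own members, each left out in turn, the median of the others misses the calculated barrier by 1.2 kcal/mol on the mean; 76% of these estimates lie within two kcal/mol. For this reaction, left out of the count, the card says 38.3 kcal/mol. The calculation on this reaction itself puts the barrier at 37.6 kcal/mol. Held against the range that eight in ten of the card's barriers fill, this barrier lies inside it. The estimate stands 0.7 kcal/mol too high, which is smaller than the 1.2 kcal/mol that the card errs by on the mean. At the saddle point, C6-C7: between 1.77 Å and 1.89 Å in eight of ten of the card's reactions, 1.79 Å by the card's estimate, 1.78 Å in the calculation; C8-O5: between 2.08 Å and 2.22 Å in eight of ten of the card's reactions, 2.18 Å by the card's estimate, 2.22 Å in the calculation.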